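Each nitrogen of the carbodiimide carries an oxazole ring, and formic acid is its partner in the step `c1coc([N:10]=[C:7]=[N:6]c2ncco2)n1.[O:2]=[CH:5][OH:4]>>c1coc([NH:10]/[C:7](=[N:6]/c2ncco2)[O:2][CH:5]=[O:4])n1`. The step drawn here, read from left to right, is an addition of a carboxylic acid to a carbodiimide over a ring of six, giving the O-acylisourea. In the carbodiimide `[C:7](=[N:10]c1ncco1)=[N:6]c1ncco1`, C7 is the central carbon, with double bonds to N10 and N6 and no other substituent. N10 and N6 each have two neighbours: C7 and one ring carbon. Each oxazole is a ring of five atoms containing one oxygen and one nitrogen, and the ring carbon attached to N10 or N6 stands between those two ring heteroatoms. The two halves of the carbodiimide are drawn alike, and the labels place the incoming hydrogen on N10. In formic acid `[O:2]=[CH:5][OH:4]`, C5 bears one hydrogen, a double bond to O2 and a single bond to O4, and O4 carries H4. Two bonds form and one breaks. O4-H4 breaks and N10-H4 forms, which transfers H4 from the hydroxyl oxygen of the acid to a carbodiimide nitrogen. C7-O2 forms, joining the carbonyl oxygen of the acid to the central carbon. The drawn orders change as well: N10-C7 drops to a single bond, O2-C5 drops to a single bond, and C5-O4 rises to a double bond. In the product `[O:4]=[CH:5][O:2]/[C:7](=[N:6]\c1ncco1)[NH:10]c1ncco1`, C7 bears a formyloxy group through O2, O4 is the carbonyl oxygen of that group, and N10 bears the former H4 beside its oxazole ring. Both barriers count from the separated molecules, at B3LYP-D3(BJ)/def2-SVP, with geometries and harmonic frequencies of that level, as ideal gases at 298.15 K and 1 atm each; in this class two molecules meet at the saddle point. A free energy of activation holds more than the electronic barrier: the changes in zero-point energy and thermal enthalpy, and the entropy change times minus the temperature. This step shows 6.0 kcal/mol as electronic barrier and 17.1 kcal/mol in free energy, hence a correction of +11.1 kcal/mol. At the saddle point the two partners travel and tumble as one body; the free motion that is lost shows in the entropy term, +12.6 kcal/mol by itself. With 53 of the class's steps counted the median correction is +10.4 kcal/mol; four in five range from +9.5 kcal/mol to +11.4 kcal/mol; the step told here lies inside that range. With only the electronic barrier of a further step in hand: add 10.4 kcal/mol, keep 1.0 kcal/mol as margin; at least four of five counted steps lay inside. For this step the sum is 16.4 kcal/mol, the computed barrier 17.1 kcal/mol: a gap of 0.7 kcal/mol, inside the margin. On the same geometries the more reliable ωB97M-V/def2-TZVP gives this step an electronic barrier of 11.8 kcal/mol.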